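Question: for the fragmentation `[H]/N=[CH:4]/[C:2](C)=[CH:3]\[CH2:1][CH3:9]>>[CH2:9]=[CH2:1].C[C:2]#[CH:3].N=[CH2:4]`, what did a forecaster who saw only the structures expect of the barrier and of the transition state, and what does the calculation give?

The forecaster thought at once of a ring-shaped fragmentation in which one molecule splits into three. The structures as drawn set the task. The reactant `[H]/N=[CH:4]/[C:2](C)=[CH:3]\[CH2:1][CH3:9]` holds a chain of five carbon atoms, C4, C2, C3, C1 and C9, and H9 sits on C9. On the product side stand `[CH2:9]=[CH2:1]`, `C[C:2]#[CH:3]` and `N=[CH2:4]`. Between the two pictures C4-H9 forms, while C9-H9 breaks, C1-C3 breaks and C2-C4 breaks. C1-C9 rises to a double bond. The six reacting atoms form a ring at the saddle point.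

The forecaster reasoned that three bonds break while only one new single bond forms. It reasoned that an alkyne is a costly fragment to make from an alkene. The transition state should therefore lie near the product side and high above the reactant. The forecaster argued that ordinary cleavages of this kind already demand heat, and that the second carbon-carbon cleavage and the alkyne should add to the barrier. The methyl group on C2 was expected to give no help worth counting. For the geometry, the forecaster expected C2-C4 to be stretched toward rupture. It thought that C9-H9 would be extended only so far that the hydrogen would sit between its two carbon atoms. The forecaster held that the heavy-atom bonds should be largely broken before the new multiple bonds could appear.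

Now the geometry of the saddle point. The calculation gives lengths of 1.14 Å for C4-H9 and 1.66 Å for C9-H9 and 1.94 Å for C1-C3 and 2.20 Å for C2-C4 at the transition state. For the hydrogen and its two carbon partners, C9-H9 at the transition state, 1.66 Å, is longer than C4-H9, 1.14 Å. Among the carbon atoms of the ring, C1-C3 at the transition state, 1.94 Å, is shorter than C2-C4, 2.20 Å.

How far has each bond changed at the saddle point? A word on the measures comes before the answer: charges are IAO charges and bond orders are Wiberg bond orders in the IAO basis, at B3LYP-D3(BJ)/def2-SVP on the data set's geometries. For the hydrogen transfer the calculation finds that C4-H9 stands at 79% of its change in bond order at the transition state, and C9-H9 stands at 81% of its change in bond order. For the carbon-carbon bonds it finds that C1-C3 stands at 48% of its change in bond order, and C2-C4 stands at 72% of its change in bond order. Within this ring, C2-C4 is further along than C1-C3 at the transition state. Over the whole set, on average the four forming and breaking bonds stand at 70% of their change in bond order at the transition state. The two bonds that gain order appear as C1-C9 with a bond order of 1.45 and C2-C3 with a bond order of 2.34. The calculation also gives a synchronicity of 0.90 at the transition state.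

How high does the saddle point stand? For what comes next, the level is B3LYP-D3/TZVP in the gas phase and the energies are given in electronic energy, unless something else is named; a barrier is counted from the reactant as the data set optimised it on its own. The energies are the RGD1 data set's own, at B3LYP-D3/TZVP; the set assigned the saddle point to this reaction with a trained classifier and reports no path followed from it at a DFT level; bond orders and charges are ours, at B3LYP-D3(BJ)/def2-SVP on the data set's geometries. The calculation gives a 112.6 kcal/mol barrier in electronic energy at B3LYP-D3/TZVP in the gas phase (above the reactant as the data set optimised it on its own). For the balance of the two sides it gives a reaction energy of 66.8 kcal/mol in electronic energy at B3LYP-D3/TZVP in the gas phase (between the molecules of the two sides, each as the data set optimised it on its own). For the back reaction, in which the three products join again, it gives a 45.8 kcal/mol reverse barrier in electronic energy at B3LYP-D3/TZVP in the gas phase (above the separate products, each as the data set optimised it on its own).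

The verdicts come guess by guess. On the height of the saddle point: the blind forecast of 63.0 kcal/mol for the barrier in electronic energy at B3LYP-D3/TZVP in the gas phase (above the reactant as the data set optimised it on its own) came out 49.6 kcal/mol too low. On where the transition state stands between the two sides: the blind forecast that the transition state would be late holds: the transition state is late. On the bond that gives up the hydrogen: the blind forecast of 1.38 Å for C9-H9 at the transition state came out 0.28 Å too short. On the bond between the imine carbon and the alkyne fragment: the forecast of 2.15 Å for C2-C4 came out 0.05 Å too short, which counts as a hit.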